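On seeing the structures the forecaster thought of a retro-cycloaddition. It reasoned that both carbon-nitrogen bonds of the bridge would break together while the link between the two nitrogens would tighten to dinitrogen.

What do the structures themselves show? The reactant is `CC[C@@]1(C)C[C@@H:4]2[CH:9]=[N:1][C@@:2]1(C)[N:6]=[N:8]2`. In it C2 and C4 are linked by three bridges of two atoms each: one of N6 and N8, one of N1 and C9, and one of a methylene and a carbon bearing an ethyl and a methyl group. C2-N6 and N8-C4 break, N6-N8 rises to a triple bond, C2-N1 and C4-C9 rise to double bonds, and C9-N1 drops to a single bond. What remains is `CC[C@@]1(C)CC=CN=C1C`, a six-membered ring, and what leaves is `N#N`.

Where along the path should the transition state lie? The forecaster reasoned that the release of so stable a small molecule would make the step strongly downhill. It concluded that such a step should have an early transition state, with both bonds only moderately stretched.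

Would the two bonds stretch alike? The forecaster judged them unequal. C2 carries a methyl group and is attached to N1. The forecaster argued that loosening C2-N6 would leave a carbon stabilised by substitution and by the neighbouring nitrogen. It thought that C4, with its one hydrogen, would be less willing to let N8 go. The forecaster expected C2-N6 to stand longer than N8-C4 at the transition state, with the fully substituted end leading the departure.

How hard should the loss of nitrogen be? The forecaster judged that it would not come easily. It reasoned that the bridge would be held rigid and that both bonds would have to lengthen before dinitrogen could leave.

How high is the step in the calculation? Barriers are counted from the minimum at the reactant end of the path; unless something else is named they are given in electronic energy, in the gas phase, at ωB97M-V/def2-TZVP//B3LYP-D3(BJ)/def2-SVP. The step as a whole carries a reaction energy in electronic energy between the minima at the two ends of the path at ωB97M-V/def2-TZVP//B3LYP-D3(BJ)/def2-SVP in the gas phase that comes to -36.9 kcal/mol. Its transition state has a single imaginary frequency of 497i cm-1. The climb to that point amounts to a 10.1 kcal/mol barrier in electronic energy above the minimum at the reactant end of the path at ωB97M-V/def2-TZVP//B3LYP-D3(BJ)/def2-SVP in the gas phase. The blind forecast of 33.0 kcal/mol for the barrier in electronic energy above the minimum at the reactant end of the path at ωB97M-V/def2-TZVP//B3LYP-D3(BJ)/def2-SVP in the gas phase was 22.9 kcal/mol too high.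

How far do the two breaking bonds stretch? The path sets out with C2-N6 measuring 1.52 Å at the reactant end of the path and N8-C4 measuring 1.51 Å. Next comes C2-N6 measuring 1.81 Å at the transition state; the forecast of 2.18 Å for C2-N6 was 0.37 Å too long. The partner bond shows N8-C4 measuring 1.83 Å; the forecast of 1.98 Å for N8-C4 was 0.15 Å too long, which counts as a hit.

Do the two bonds part in one movement? By bond order is meant the Wiberg bond order in the IAO basis, by charge the IAO charge, at B3LYP-D3(BJ)/def2-SVP. Along the path the bonds change in one stage, and along the path N8-C4 and C2-N6 change together. At the transition state, N8-C4 and C2-N6 are about equally far along. C2-N6 makes up 42% of the stretching of the two breaking bonds in the imaginary mode, and N8-C4 makes up 58% of the stretching of the two breaking bonds in the imaginary mode.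

What are the remaining bonds doing at that point? The departing pair of nitrogens shows an N6-N8 bond order of 2.32 at the transition state. Within the ring stand a C2-N1 bond order of 1.24, a C4-C9 bond order of 1.24 and a C9-N1 bond order of 1.59.

And the charge on the two nitrogens? The nitrogen next to C2 has a charge of -0.12 e on N6 at the reactant end of the path and a charge of -0.08 e on N6 at the transition state. The nitrogen next to C4 has a charge of -0.10 e on N8 at the reactant end of the path and a charge of -0.06 e on N8 at the transition state.

How far has the step come at its saddle point? The bond order of C2-N6 at the transition state, 0.58, and that of N8-C4, 0.57, are about the same. C2-N6 stands at 37% of its change in bond order at the transition state, and N8-C4 stands at 39% of its change in bond order. The two breaking bonds have made 38% of their change in bond order on average; the blind forecast that the transition state would be early holds: the transition state is early.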